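Which bonds change in this step, how high is its barrier, and what margin does it leave for a further step of its class? Read from the drawing of `CC[S:1]([CH2:9][CH3:3])=[N:7]C(=O)c1ccoc1>>[CH2:3]=[CH2:9].CC[S:1][NH:7]C(=O)c1ccoc1`, S1 bears two ethyl groups and a double bond to N7, and N7 bears an acyl group whose carbonyl carbon is joined to a furan ring. The step drawn here, read from left to right, is a syn elimination of a sulfilimine over five centres, the nitrogen taking the beta hydrogen, giving an alkene and a sulfenamide. In that five-membered ring, the carbon bearing the carbonyl group has no bond to the ring oxygen. One of the two ethyl groups takes part in the step: C9 is its methylene carbon, bonded to S1, and C3 is its methyl carbon, which bears H3 and two further hydrogens. The hydrogen H3 changes its partner: H3-C3 breaks and H3-N7 forms. C9-S1 breaks as well, and C3-C9 rises to a double bond. Two molecules result. One is ethene, `[CH2:3]=[CH2:9]`, made up of C3 and C9 with their hydrogens. The other is the sulfenamide `CC[S:1][NH:7]C(=O)c1ccoc1`, in which N7 now bears the former H3 and the acyl group and has a single bond to S1, and S1 bears the remaining ethyl group. Both barriers count from the reactant at its lowest located minimum, at B3LYP-D3(BJ)/def2-SVP, with geometries and harmonic frequencies of that level, as an ideal gas at 298.15 K and 1 atm; in this class one molecule passes through the saddle point. Zero-point energy, thermal enthalpy and entropy all change on the way up; the first two changes, and minus the temperature times the third, make the electronic barrier a free energy of activation. A barrier of 22.7 kcal/mol in free energy stands beside this step's electronic barrier of 26.7 kcal/mol: the correction is -4.0 kcal/mol. The class is counted over 95 steps: their median correction is -3.6 kcal/mol, and four in five of them fall between -4.2 kcal/mol and -3.1 kcal/mol; the step told here lies inside that range. With 3.6 kcal/mol taken off, the electronic barrier met the barrier in free energy within 0.6 kcal/mol in at least four of five counted steps; the same serves for a further step of the class. On this step the rule predicts 23.1 kcal/mol, the calculation finds 22.7 kcal/mol, 0.4 kcal/mol away, inside the margin.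

How often such an estimate holds was counted on some computed cases of the class; for further cases it may hold less often.

This step's electronic barrier is better taken from ωB97M-V/def2-TZVP, which on the same geometries gives 36.2 kcal/mol.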